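The case under discussion is drawn as `CN(C)C(=O)[c:10]1[cH:12][cH:8][cH:1][c:11]([O:7][CH2:9][CH:3]=[CH2:4])[cH:5]1>>CN(C)C(=O)[C:10]1=[CH:5][C:11](=[O:7])[C@@H:1]([CH2:4][CH:3]=[CH2:9])[CH:8]=[CH:12]1`. To the forecaster, the first thing in this drawing would be a benzene ring about to be given up.

The step drawn here, read from left to right, is a Claisen-type [3,3]-sigmatropic rearrangement of an allyl vinyl or allyl aryl ether, sulfide or amine.

The drawn structures settle the connections. O7 joins ring carbon C11 to the methylene carbon C9, and C9, C3 and C4 make up the allyl chain. C1 is a ring carbon bonded to C11, and the dimethylamide group stands on C10. C1-C4 forms and O7-C9 breaks. C11-O7 rises to a double bond, as does C9-C3, while C3-C4 drops to a single bond. In the product, C11 is a carbonyl carbon and C1 is a tetrahedral carbon bearing the allyl group.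

The forecaster reasoned that the loss of the benzene ring would raise the barrier. The forecaster judged that the dimethylamide group should add a small amount and should leave the character of the step alone. The forecaster concluded that the transition state should be central. The forecaster reasoned that O7-C9 should be somewhat more advanced than C1-C4 on the mistaken premise that the ether bond was the weaker one; the weaker is in fact the new carbon-carbon bond of the dearomatised product. The forecaster assumed one distance for each of these two bonds. The forecaster judged the height of the barrier from the loss of the ring and from the functional employed.

Now to the calculation. As to the energies, the level is ωB97M-V/def2-TZVP//B3LYP-D3(BJ)/def2-SVP in the gas phase, the energies are given in electronic energy with zero-point energy and a barrier is counted from the minimum at the reactant end of the path, unless something else is named.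

How high is the barrier? Keeping the structures of the saddle point and of the minima on both sides as B3LYP-D3(BJ)/def2-SVP gave them, the barrier in electronic energy with zero-point energy above the minimum at the reactant end of the path in the gas phase is 33.3 kcal/mol at B3LYP-D3(BJ)/def2-SVP, 31.6 kcal/mol at B3LYP-D3(BJ)/6-31G(d), 37.3 kcal/mol at ωB97X-D/6-311+G(d,p), 38.8 kcal/mol at ωB97X-D/def2-TZVP and 38.9 kcal/mol at ωB97M-V/def2-TZVP. The blind forecast of 30.0 kcal/mol for the barrier in electronic energy with zero-point energy above the minimum at the reactant end of the path at ωB97M-V/def2-TZVP//B3LYP-D3(BJ)/def2-SVP in the gas phase proved 8.9 kcal/mol too low.

The step as a whole carries a 10.9 kcal/mol reaction energy at ωB97M-V/def2-TZVP//B3LYP-D3(BJ)/def2-SVP in the gas phase, in electronic energy with zero-point energy, between the minima at the two ends of the path.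

For the medium, the barrier, counted from the reactant at its lowest located minimum, falls by 1.7 kcal/mol on the way from the gas phase into a conductor-like polarizable continuum model of acetonitrile, at B3LYP-D3(BJ)/def2-SVP, in electronic energy. In the second medium, the barrier, counted from the reactant at its lowest located minimum, moves by 0.9 kcal/mol on the way from the gas phase into a conductor-like polarizable continuum model of toluene, at B3LYP-D3(BJ)/def2-SVP, in electronic energy: the two values count as about the same.

The geometry of the saddle point comes next, beginning with the new carbon-carbon bond. This bond ends at a C1-C4 distance of 1.57 Å at the product end of the path, and the optimised saddle point has a C1-C4 distance of 2.20 Å at the transition state. The forecast of 2.20 Å for C1-C4 proved exactly right, which counts as a hit.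

The carbon-oxygen bond starts from an O7-C9 distance of 1.42 Å at the reactant end of the path and stands at an O7-C9 distance of 2.15 Å at the transition state. The forecast of 1.95 Å for O7-C9 proved 0.20 Å too short.

How far has each bond come at this point? For that question, the bond orders are of Wiberg's kind, in the IAO basis and the charges are IAO charges, at B3LYP-D3(BJ)/def2-SVP.

On the allyl chain, the saddle point shows a bond order of 1.53 for C9-C3 at the transition state and a bond order of 1.42 for C3-C4. The bonds around the oxygen-bearing ring carbon show a bond order of 1.45 for C11-O7, a bond order of 1.17 for C1-C11 and a bond order of 1.19 for C11-C5. Elsewhere in the ring stand a bond order of 1.26 for C1-C8, a bond order of 1.59 for C8-C12 and a bond order of 1.56 for C10-C5.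

The charges are best read in pairs. The oxygen goes from a charge of -0.33 e on O7 at the reactant end of the path to a charge of -0.45 e on O7 at the transition state. Its former partner goes from a charge of -0.04 e on C9 at the reactant end of the path to a charge of -0.15 e on C9 at the transition state. At the allyl terminus the pair is a charge of -0.27 e on C4 at the reactant end of the path and a charge of -0.20 e on C4 at the transition state. The ring carbon that receives this terminus has a charge of -0.17 e on C1 at the reactant end of the path and a charge of -0.15 e on C1 at the transition state.

The two bonds drawn as forming and breaking remain. The saddle point has a bond order of 0.37 for C1-C4 and a bond order of 0.28 for O7-C9. C1-C4 stands at 40% of its change in bond order, and O7-C9 stands at 70% of its change in bond order. On average the two forming and breaking bonds stand at 55% of their change in bond order. The path has a single stage. The blind forecast that the transition state would be central holds: this is a central transition state.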